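The forecaster saw `C[S:6]Cc1ccco1.C1C[CH:7]([Cl:3])C1>>C[S@@+:6](Cc1ccco1)[CH:7]1CCC1.[Cl-:3]` and thought of a slow reaction. The step drawn here, read from left to right, is a bimolecular alkylation of a sulfide by an alkyl halide to a sulfonium salt. Partner A is `C[S:6]Cc1ccco1`, which bears S6, and partner B is `[Cl:3][CH:7]1CCC1`, which bears Cl3 and C7.

Partner A has S6 between a methyl group and a methylene group, and that methylene group is joined to a furan ring, a five-membered ring with one oxygen. Partner B is a four-membered carbon ring, and C7 is the ring carbon that carries Cl3. On the right of the arrow S6 carries three carbon groups and a positive formal charge, and Cl3 stands alone as a chloride anion. The bond S6-C7 forms, C7-Cl3 breaks, and the rest of the skeleton stays as drawn. Two neutral molecules go in and a pair of ions comes out.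

The forecaster reasoned that a neutral sulfide and a secondary alkyl chloride would react slowly. Chloride was thought to be a moderate leaving group. A secondary carbon was thought to be encumbered. The four-membered ring should add a further penalty because C7 would have to flatten with its ring angle already pinched. The forecaster judged that the furylmethyl group would pull a little electron density from S6 and that the methyl group would give only a little back. Sulfur was thought to be an ordinary nucleophile here. The forecaster concluded that all of this would go into one figure for the barrier in enthalpy.

At the saddle point the forecaster pictured C7-Cl3 stretched past its normal length and S6-C7 still long. The forecaster reasoned that sulfur would be a large atom with long bonds to carbon. It guessed a distance for each of the two bonds on those lines. The forecaster concluded that a step that would separate charge and climb in energy should have a central transition state.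

The calculation takes up these questions one at a time. What does the path look like? In the calculation the path has a single stage, and the saddle point has a single imaginary frequency of 348i cm-1. Which atoms carry that motion? Of the stretching of the two forming and breaking bonds in the imaginary mode, S6-C7 makes up 50%.

How long are the two bonds at the top? Take the bond to chlorine: the path gives C7-Cl3 at 1.83 Å at the reactant end of the path and C7-Cl3 at 2.56 Å at the transition state. The forecast of 2.45 Å for C7-Cl3 came out 0.11 Å too short, which counts as a hit. The bond to sulfur comes with S6-C7 at 1.83 Å at the product end of the path and S6-C7 at 2.64 Å at the transition state. For this new bond, the forecast of 2.40 Å for S6-C7 came out 0.24 Å too short.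

Distances alone leave open how far each bond has come, and for that a second measure is needed. Here the bond orders are of Wiberg's kind, in the IAO basis and the charges are IAO charges, at B3LYP-D3(BJ)/ma-def2-SVP (with p functions on hydrogen). The optimised structure has a bond order of 0.31 for S6-C7 at the transition state and a bond order of 0.33 for C7-Cl3. S6-C7 has made 32% of its change in bond order, and C7-Cl3 has made 66% of its change in bond order. On average the two forming and breaking bonds stand at 49% of their change in bond order. On the look of the saddle point, the blind forecast that the transition state would be central holds: the saddle point is central.

Where does the charge go? The chlorine end carries -0.19 e on Cl3 at the reactant end of the path and then -0.75 e on Cl3 at the transition state. The sulfur end carries 0.04 e on S6 at the reactant end of the path and then 0.21 e on S6 at the transition state. The carbon between them has -0.06 e on C7 at the reactant end of the path and then 0.09 e on C7 at the transition state. Counted over whole molecules, partner A has given up 0.25 e of charge at the transition state, and partner B has taken up 0.25 e of charge at the transition state.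

That leaves the energies. Throughout, unless something else is named, an energy here is an enthalpy at ωB97M-V/def2-TZVP on geometries from B3LYP-D3(BJ)/ma-def2-SVP (with p functions on hydrogen) in a conductor-like polarizable continuum model of acetonitrile, and a barrier is counted from the separated molecules; the geometries were optimised in that medium too. The step as a whole carries a reaction energy in enthalpy between the separate, relaxed molecules of the two sides at ωB97M-V/def2-TZVP//B3LYP-D3(BJ)/ma-def2-SVP (with p functions on hydrogen) in a conductor-like polarizable continuum model of acetonitrile that comes to 2.2 kcal/mol.

What does it cost to bring the two molecules into shape for the top of the path? Partner A needs 0.3 kcal/mol of electronic energy to distort partner A into its transition-state shape at B3LYP-D3(BJ)/ma-def2-SVP (with p functions on hydrogen) in a conductor-like polarizable continuum model of acetonitrile. Partner B needs 28.2 kcal/mol of electronic energy to distort partner B into its transition-state shape at B3LYP-D3(BJ)/ma-def2-SVP (with p functions on hydrogen) in a conductor-like polarizable continuum model of acetonitrile. Against these stands an electronic interaction energy of -12.3 kcal/mol between the two distorted partners at the transition state at B3LYP-D3(BJ)/ma-def2-SVP (with p functions on hydrogen) in a conductor-like polarizable continuum model of acetonitrile.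

How high is the top itself? The first figure for the climb is a 16.1 kcal/mol barrier in electronic energy above the separated molecules at B3LYP-D3(BJ)/ma-def2-SVP (with p functions on hydrogen) in a conductor-like polarizable continuum model of acetonitrile. The final figure is a 25.0 kcal/mol barrier in enthalpy above the separated molecules at ωB97M-V/def2-TZVP//B3LYP-D3(BJ)/ma-def2-SVP (with p functions on hydrogen) in a conductor-like polarizable continuum model of acetonitrile. The blind forecast of 32.0 kcal/mol for the barrier in enthalpy above the separated molecules at ωB97M-V/def2-TZVP//B3LYP-D3(BJ)/ma-def2-SVP (with p functions on hydrogen) in a conductor-like polarizable continuum model of acetonitrile came out 7.0 kcal/mol too high.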